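I start from the drawing: `COc1cccc([S@@:8](=[O:5])[S:6][CH:7](C)C)c1>>COc1cccc([S:8][OH:5])c1.C[C:7](C)=[S:6]`.

The forecaster thought of O5 as an internal base that would pull H7 off C7 while S6-S8 broke.

The step drawn here, read from left to right, is a syn elimination of a thiosulfinate over five centres, giving a thiocarbonyl compound and a sulfenic acid.

I read the atoms for myself. S8 carries O5 through a double bond, the ring with its meta methoxy group, and S6. S6 is joined to C7. C7 carries two methyl groups and H7. H7-O5 forms. H7-C7 breaks. S6-S8 breaks. C7-S6 rises to a double bond, and S8-O5 drops to a single bond. At the transition state the reacting atoms H7, O5, S8, S6 and C7 form a ring of five atoms.

I turn to the forecaster's reasoning. The forecaster reasoned that the two methyl groups on C7 would stabilise the developing double bond to S6. It reasoned that H7 would come off easily to the internal base. It thought S6-S8 was long and weak. It expected that weakness to make this elimination easier than that of an ordinary sulfoxide. The methoxy group should leave the oxygen only slightly less basic. It judged that the barrier would fall in the range of cyclic eliminations over five centres with a weak bond breaking. The forecaster expected H7 to be mid-transfer at the transition state. S6-S8 should be stretched past its normal length and still unbroken. It pictured the transition state in the middle of the path.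

I commit to the geometry now, and I go bond by bond. The carbon end of the hydrogen transfer comes at once. The calculation gives H7-C7 measuring 1.10 Å at the reactant end of the path, and the stretched structure shows H7-C7 measuring 1.35 Å at the transition state.

On the oxygen side I take the finished bond: the optimised product shows H7-O5 measuring 0.98 Å at the product end of the path. The same bond in transit comes to H7-O5 measuring 1.24 Å at the transition state. The forecast of 1.35 Å for H7-O5 turned out 0.11 Å too long.

The sulfur-sulfur bond I read in the same way. In the drawn reactant I find S6-S8 measuring 2.21 Å at the reactant end of the path. The stretched structure has S6-S8 measuring 2.63 Å at the transition state. The forecast of 2.55 Å for S6-S8 turned out 0.08 Å too short, which counts as a hit.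

How far has each bond come? Charges are IAO charges and bond orders are Wiberg bond orders in the IAO basis, at B3LYP-D3(BJ)/def2-SVP. The three changing bonds carry an H7-O5 bond order of 0.44 at the transition state, an H7-C7 bond order of 0.43 and an S6-S8 bond order of 0.37. The bond order of H7-C7 at the transition state, 0.43, is larger than that of S6-S8, 0.37. Beside them I note a C7-S6 bond order of 1.33 at the transition state and an S8-O5 bond order of 1.10.

Then the charges, atom by atom. On the oxygen I write down -0.81 e on O5 at the reactant end of the path beside -0.65 e on O5 at the transition state. On the sulfur of the ring side I write down 0.97 e on S8 at the reactant end of the path beside 0.70 e on S8 at the transition state. On the migrating hydrogen I have 0.15 e on H7 at the reactant end of the path beside 0.24 e on H7 at the transition state.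

Now I measure progress. H7-O5 stands at 54% of its change in bond order, and H7-C7 stands at 52% of its change in bond order. S6-S8 stands at 52% of its change in bond order. The three forming and breaking bonds have made 53% of their change in bond order on average. At the transition state, H7-O5, H7-C7 and S6-S8 are about equally far along, with a synchronicity of 0.99 at the transition state. Along the path H7-O5 and H7-C7 change together.

One geometric question remains, the place of the saddle point on the path. The blind forecast that the transition state would be central holds: the transition state is central. The path runs in one stage.

Only now do I allow myself the energy. Here the level is ωB97M-V/def2-TZVP//B3LYP-D3(BJ)/def2-SVP in the gas phase, energies are told in electronic energy and a barrier is measured from the minimum at the reactant end of the path, save where something else is named. The balance of the step comes out as a reaction energy of 7.4 kcal/mol in electronic energy between the minima at the two ends of the path at ωB97M-V/def2-TZVP//B3LYP-D3(BJ)/def2-SVP in the gas phase.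

What does a continuum around the molecule do to the climb? The barrier, counted from the reactant at its lowest located minimum, moves by 0.2 kcal/mol on the way from the gas phase into the SMD (solvation model based on density) continuum model of acetonitrile, at B3LYP-D3(BJ)/def2-SVP, in electronic energy: the two values count as about the same. The barrier, counted from the reactant at its lowest located minimum, moves by 0.2 kcal/mol on the way from the gas phase into the SMD (solvation model based on density) continuum model of toluene, at B3LYP-D3(BJ)/def2-SVP, in electronic energy: the two values count as about the same.

I come to the height of the climb itself. Level after level on the same structures (the saddle point and the minima on both sides, from B3LYP-D3(BJ)/def2-SVP), the barrier in electronic energy above the minimum at the reactant end of the path in the gas phase reads 17.5 kcal/mol at B3LYP-D3(BJ)/def2-SVP, 21.7 kcal/mol at B3LYP-D3(BJ)/6-31G(d), 28.0 kcal/mol at M06-2X/def2-TZVP, 18.2 kcal/mol at PBE0-D3(BJ)/def2-SVP and 30.1 kcal/mol at ωB97M-V/def2-TZVP. The blind forecast of 26.0 kcal/mol for the barrier in electronic energy above the minimum at the reactant end of the path at ωB97M-V/def2-TZVP//B3LYP-D3(BJ)/def2-SVP in the gas phase turned out 4.1 kcal/mol too low.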